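A: `CC(C)(C)c1ccccc1O[CH2:6][C:2]([NH:5][c:1]1c(Cl)cc(O)c[cH:4]1)=[O:7]`

B: Start at the far end. A tert-butyl group sits on a benzene ring, and the ring carbon beside it carries the ether oxygen. That oxygen leads to the methylene C6, and C6 is bonded to the carbonyl carbon C2, which also holds O7 and N5.

A: N5 carries H5 and C1, and C1 belongs to another benzene ring. That ring has a chlorine on the carbon beside C1, a hydroxyl group across from C1, and C4 on the other flank of C1. The moving part is C2-N5.

B: What kind of motion is it?

A: The motion is a rotation around the carbon-nitrogen bond in an N-aryl amide.

B: H5 and C1 trade places: H5 is on the side of O7 at the outset, C1 at the finish. Turn now to the method behind the numbers.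

A: The source of both geometries and energies is a neural network potential named OrbMol v2.

B: The forecaster read the start as the less favoured cis-type anilide, with H5 beside O7 and the aryl ring next to the ether-bearing methylene. The forecaster reasoned that the ring had to twist out of the amide plane, that the chlorine made this worse, and that the start therefore lost aryl conjugation and carried strain. For the end the forecaster pictured the normal arrangement, with H5 near the ether oxygen and the chlorine, and the ring lying nearly flat with the hydrogen on C4 beside O7. The forecaster judged that these contacts counted in full in the gas phase and placed the end clearly lower than the start. At the transition state the forecaster saw the donation from the nitrogen lone pair into the carbonyl broken, the nitrogen pyramidalised and C2-N5 stretched almost to a single bond. The forecaster weighed the anilide nitrogen, already sharing its lone pair with the ring, against the electron-withdrawing aryloxy group on the acyl side. The forecaster then set a barrier from the stable form and subtracted the gap between the ends to reach the climb from the higher start.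

A: Here the forecast meets the calculation.

B: Counting starts at the starting form, with gas-phase electronic energy, unless said otherwise.

A: The calculation gives a 12.6 kcal/mol barrier in electronic energy.

B: The barrier rests on a single starting conformer.

A: The guess for the barrier in electronic energy, 13.0 kcal/mol, proved 0.4 kcal/mol too high. Thermal terms yield a barrier of 12.2 kcal/mol in free energy at 298 K, low modes after Grimme. The same saddle point carries a barrier of 15.2 kcal/mol in electronic energy for the way back.

B: What about the ends?

A: Counted from the start, the final form is 2.6 kcal/mol lower in electronic energy. In free energy at 298 K, end minus start is -2.7 kcal/mol. The guess for end minus start in electronic energy, -5.5 kcal/mol, lay 2.9 kcal/mol too low.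

B: And the axis?

A: At the outset C2-N5 is 1.37 Å, at the top 1.44 Å, at the finish 1.37 Å. On the axis at the saddle point the forecaster named 1.43 Å, which is 0.01 Å too short.

B: How do the neighbours of the axis sit?

A: At the top H5 and C1 straddle the carbonyl plane and lean toward O7. The torsion angle O7-C2-N5-H5 reads 66° at the top, against about 0° at the outset and about 175° at the finish. The torsion O7-C2-N5-C1 goes from about -175° through -65° at the top to about 5°.

B: What happens at the nitrogen?

A: The total of the bond angles around N5 reads about 340° at the top, against 360° at the outset and 360° at the finish.

B: Just one of the two paths over the top was followed.

A: And the chlorinated ring?

B: A turn about N5-C1 comes with the motion. The departure from flat about N5-C1 reads about 20° at the top, against about 75° at the outset and about 15° at the finish.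

A: What about the bond to the methylene?

B: C2-C6 goes from 1.53 Å through 1.51 Å at the top to 1.53 Å.

A: The potential aims to copy ωB97M-V with def2-TZVPD.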